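What can be read off the two molecules before any calculation? In `CC(C)/[CH:6]=[S+:1]/[O-:8]` an isopropyl group sits on C6, C6 is doubly bonded to S1, and S1 carries O8 with its formal negative charge. In `C1CC([CH:3]=[CH2:9])C1` a cyclobutyl group sits on C3, and C9 is a methylene end.

Which bonds have to form? The ends of the chain C6, S1, O8 must meet the two carbons of the alkene, and a ring of five atoms closes. There are two pairings. In one, C6-C9 and O8-C3 form, with the substituted carbon bound to oxygen. In the other, C6-C3 and O8-C9 form, with the substituted carbon bound to carbon. Each pairing has an endo and an exo form, which gives four paths. Their products are `CC(C)[C@H]1C[C@@H](C2CCC2)OS1` on the endo substituted carbon at oxygen path, `CC(C)[C@H]1SOC[C@@H]1C1CCC1` on the exo substituted carbon at carbon path, `CC(C)[C@H]1C[C@H](C2CCC2)OS1` on the exo substituted carbon at oxygen path and `CC(C)[C@@H]1SOC[C@@H]1C1CCC1` on the endo substituted carbon at carbon path.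

What would one foresee from these drawings alone? The forecaster reasoned that O8, as the electron-rich end, would pair with the electron-poor substituted carbon C3. The forecaster expected that C6-C3 would put the isopropyl and cyclobutyl groups on adjacent ring carbons at a penalty in the transition state. Both paths with the substituted carbon at oxygen were expected to lie below both paths with it at carbon. The forecaster reasoned that the endo arrangement would add a penalty and that the exo arrangement would avoid it. That penalty should be mild in the oxygen pairing and more severe in the carbon pairing. The forecaster expected that the barriers would rise from exo at oxygen through endo at oxygen and exo at carbon to endo at carbon.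

The level is ωB97M-V/def2-TZVP//B3LYP-D3(BJ)/def2-SVP in the gas phase and the energies are given in electronic energy, unless something else is named; a barrier is counted from the separated molecules. On the four barriers, the blind forecast that the barriers would rise in the order the exo substituted carbon at oxygen path, the endo substituted carbon at oxygen path, the exo substituted carbon at carbon path and the endo substituted carbon at carbon path holds as far as the calculation tells them apart: in rising order of the barrier in electronic energy above the separated molecules at ωB97M-V/def2-TZVP//B3LYP-D3(BJ)/def2-SVP in the gas phase: the endo substituted carbon at oxygen path, 17.7 kcal/mol, and the exo substituted carbon at oxygen path, 18.2 kcal/mol, about the same; the endo substituted carbon at carbon path, 21.9 kcal/mol, and the exo substituted carbon at carbon path, 22.2 kcal/mol, about the same.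

Barriers alone leave the saddle points unseen, and their geometry and bonding have to be known as well. The bond orders are of Wiberg's kind, in the IAO basis, at B3LYP-D3(BJ)/def2-SVP.

Take the endo substituted carbon at oxygen path. Its saddle point shows C6-C9 at 2.18 Å and O8-C3 at 2.30 Å at the transition state of the endo substituted carbon at oxygen path. Here C6-C9 has made 40% of its change in bond order, and O8-C3 has made 27% of its change in bond order.

Now the exo substituted carbon at carbon path, with its other pair of new bonds. The optimised structure has C6-C3 at 2.23 Å and O8-C9 at 2.14 Å at the transition state of the exo substituted carbon at carbon path. In bond order, C6-C3 has made 38% of its change in bond order, and O8-C9 has made 35% of its change in bond order. Is either of those two bonds in front here? At the transition state of the exo substituted carbon at carbon path, C6-C3 and O8-C9 are about equally far along.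

The exo substituted carbon at oxygen path brings back the first pairing, with C6-C9 at 2.17 Å and O8-C3 at 2.27 Å at the transition state of the exo substituted carbon at oxygen path. There C6-C9 has made 40% of its change in bond order, and O8-C3 has made 28% of its change in bond order.

The endo substituted carbon at carbon path remains, with C6-C3 at 2.23 Å and O8-C9 at 2.13 Å at the transition state of the endo substituted carbon at carbon path. On this path C6-C3 has made 39% of its change in bond order, and O8-C9 has made 35% of its change in bond order.

Where on the way do these saddle points stand? The transition state is early in all four paths.

Can a single path be named within the oxygen pairing? The barrier in electronic energy above the separated molecules at ωB97M-V/def2-TZVP//B3LYP-D3(BJ)/def2-SVP in the gas phase of the endo substituted carbon at oxygen path and that of the exo substituted carbon at oxygen path lie 0.5 kcal/mol apart, which counts as about the same. The endo substituted carbon at oxygen path and the exo substituted carbon at oxygen path lie too close to name a winner.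

How wide is the gap between the pairings? The barrier in electronic energy above the separated molecules at ωB97M-V/def2-TZVP//B3LYP-D3(BJ)/def2-SVP in the gas phase of the endo substituted carbon at carbon path lies 4.2 kcal/mol above that of the endo substituted carbon at oxygen path. Likewise, the barrier in electronic energy above the separated molecules at ωB97M-V/def2-TZVP//B3LYP-D3(BJ)/def2-SVP in the gas phase of the endo substituted carbon at oxygen path lies 4.5 kcal/mol below that of the exo substituted carbon at carbon path. Across the series the calculation has a range of 4.5 kcal/mol between the lowest and the highest value of the barrier in electronic energy above the separated molecules at ωB97M-V/def2-TZVP//B3LYP-D3(BJ)/def2-SVP in the gas phase in the series.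

How much of each barrier hangs on the method? One path has a 6.7 kcal/mol barrier in electronic energy above the separated molecules at B3LYP-D3(BJ)/def2-SVP in the gas phase on the endo substituted carbon at oxygen path. Another has an 11.1 kcal/mol barrier in electronic energy above the separated molecules at B3LYP-D3(BJ)/def2-SVP in the gas phase on the exo substituted carbon at carbon path. A third has a 7.3 kcal/mol barrier in electronic energy above the separated molecules at B3LYP-D3(BJ)/def2-SVP in the gas phase on the exo substituted carbon at oxygen path. The fourth has a 10.8 kcal/mol barrier in electronic energy above the separated molecules at B3LYP-D3(BJ)/def2-SVP in the gas phase on the endo substituted carbon at carbon path.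

Where do the four paths end? In rising order of the reaction energy in electronic energy between the separate, relaxed molecules of the two sides at ωB97M-V/def2-TZVP//B3LYP-D3(BJ)/def2-SVP in the gas phase: the endo substituted carbon at oxygen path, -39.0 kcal/mol; the exo substituted carbon at oxygen path, -37.9 kcal/mol; the exo substituted carbon at carbon path, -36.3 kcal/mol; the endo substituted carbon at carbon path, -34.5 kcal/mol. Does the reaction energy go along with the barrier here?

Among the four paths, in every pair that differs in both, the lower barrier in electronic energy above the separated molecules at ωB97M-V/def2-TZVP//B3LYP-D3(BJ)/def2-SVP in the gas phase goes with the lower reaction energy between the separate, relaxed molecules of the two sides.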